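Bonds to make and unmake in `O=[C:5]=[CH2:2].FC[C:7]#[CH:3]>>O=[C:5]1[CH2:2][C:7](CF)=[CH:3]1`: C2-C7 and C5-C3 are the new ones, C2-C5 and C3-C7 are already there and change order, and no bond is cut outright. As drawn, from left to right, this step is a [2+2] cycloaddition of a ketene with an alkyne to a cyclobutenone.

Left side, ketene: `[CH2:2]=[C:5]=O`. C5 is the central carbon, double-bonded to oxygen on one side and to C2 on the other, and it carries no hydrogen. C2 is the methylene end, with two hydrogens. Note for later: C5 is the carbonyl carbon of the ketene, and C2 is the carbon that carries hydrogens.

Left side, alkyne: `[CH:3]#[C:7]CF`. C3 is the terminal carbon of the triple bond and carries one hydrogen. C7 is the inner carbon of that triple bond, carries no hydrogen, and bears the fluoromethyl group. That group is the only thing on the alkyne beyond the hydrogen on C3. The fluorine sits on the carbon next to C7, so it is one atom away from the reacting atoms and on none of them.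

Pairing of the ends, as drawn: the methylene end C2 forms C2-C7 to the carbon bearing the fluoromethyl group. The carbonyl carbon C5 forms C5-C3 to the carbon bearing the hydrogen.

Right side, the cyclobutenone: `O=[C:5]1[CH:3]=[C:7](CF)[CH2:2]1`. It contains a four-membered ring. Going round it: C5, C2, C7, C3, and back to C5. C2-C5 drops to a single bond. C3-C7 is a triple bond on the left and a double bond on the right, and it is the one carbon-carbon double bond in the ring.

Check of each atom on the right. C5 is still a carbonyl carbon, now bonded to C2 and to C3. C2 is still a methylene, now sitting between C5 and C7. C7 has C2, C3 and the fluoromethyl group on it, with no hydrogen. C3 keeps its one hydrogen and is bonded to C7 and C5. The carbon-oxygen double bond and the carbon-fluorine bond are the same on both sides. No hydrogen moves and no atom leaves: the product contains every atom of the two reactants.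

Energies are electronic, at B3LYP-D3(BJ)/def2-SVP in the gas phase, counted from the complex of the two partners; how far a bond has come means the share made of its change in Wiberg bond order between the path's two ends. 27.9 kcal/mol is the barrier, -40.6 kcal/mol the reaction energy. The saddle point has C2-C7 at 2.54 Å (bond order 0.26) and C5-C3 at 1.71 Å (bond order 0.61). The 39 steps of its class, computed alike, have a median of 42% for how far the two forming bonds have come at the saddle point, and eight of ten lie between 29% and 46%; here it is 42% on the mean: this step lies inside that span. Of these steps the half with a reaction energy of -40.0 kcal/mol or under has its saddle points at a median of 36%, the other half at 45%: in this class the bonds have come less far at the saddle points of the more downhill steps; this step is of the more downhill half. Its class beside two others computed alike, in the order of their median reaction energies; each gives that median and the median of how far the bonds have come at the saddle points: this step's class, 39 steps: -40.0 kcal/mol, 42%; a 1,3-dipolar cycloaddition of a diazo compound to a thiocarbonyl group, 49 steps: -23.1 kcal/mol, 31%; a [2+2] cycloreversion of a beta-lactone to a ketene and a carbonyl compound, 167 steps: +25.3 kcal/mol, 62%. In 0 of every 100 steps of this step's class the bond that stands in C2-C7's place is further along at the saddle point than the one in C5-C3's, in 97 the other way round; in 3 the two are level or no call can be made; in this step C5-C3 is the further along. In this step's class the bonds have come within 13 points of the class's median in eight of ten or more of the steps: so much to allow for on a next step of the class; less far the more downhill that next step is.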